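At the reactant end of the path every bond still stands as drawn in `C[C@@H](C1CC1)[CH:1]=[O+:7][BH3-:5]`, and the other end of the path is `C[C@@H](C1CC1)[CH2:1][O:7][BH2:5]`.

The step drawn here, read from left to right, is a hydride shift from boron to carbon in the Lewis adduct of a borane and a carbonyl compound.

Which atoms hold the adduct together? In the reactant the oxygen O7 is joined to two atoms: to the carbon C1 by a double bond and to the boron B5 by a single bond. O7 carries a formal positive charge and B5 a formal negative charge. The boron with its hydrogens is the borane part of the adduct, and the carbon and oxygen belong to the carbonyl part. O7 bears nothing beyond C1 and B5.

What stands on the boron? B5 bears three hydrogens, and O7 is its fourth neighbour. One of the three hydrogens is called H5 here, and that is the atom that travels. The other two stay on B5 from end to end.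

What stands on the carbon? C1 bears one hydrogen of its own, and its remaining neighbour is a stereogenic carbon. That neighbour carries one hydrogen, a methyl group and a cyclopropyl group. The cyclopropyl group is a three-membered carbon ring, joined through one of its ring atoms. The stereogenic carbon is drawn alike at both ends of the path.

Which bonds change? The hydrogen H5 leaves boron for carbon. The bond H5-C1 forms and the bond B5-H5 breaks, in the same step. C1-O7 drops to a single bond. B5-O7 is drawn single at both ends.

What stands at the product end? C1 is now a methylene carbon bearing the former H5 and its own hydrogen, with the stereogenic carbon on one side and O7 on the other. O7 links C1 and B5, and B5 keeps two hydrogens. O7 and B5 carry no formal charge in the product. One molecule goes in and one molecule comes out, made of the same atoms.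

Counted from the minimum at the reactant end of the path, the energies are electronic, at B3LYP-D3(BJ)/def2-SVP in the gas phase; how far a bond has come is measured by the share made of its change in Wiberg bond order from end to end of the path. 15.4 kcal/mol up to the saddle point, -37.2 kcal/mol from end to end of the path. The saddle point has H5-C1 at 2.09 Å (bond order 0.06) and B5-H5 at 1.24 Å (bond order 0.88).

On the mean the two forming and breaking bonds have come 7% of their way at the saddle point; the 238 steps of its class computed alike show a median of 9%, eight of ten between 5% and 13%: this step lies inside that span. Of these steps the half with a reaction energy of -37.7 kcal/mol or under has its saddle points at a median of 11%, the other half at 8%: 3 points apart, the more downhill half the further along, but step by step the tie is weak (a correlation of -0.25 between reaction energy and progress; short of -0.50): in this class the two halves do not part clearly; this step is of the less downhill half. Beside two other classes computed alike, from the most downhill on, each with its median reaction energy and the median of how far the bonds have come at its saddle points: this step's class, 238 steps: -37.7 kcal/mol, 9%; an electrocyclic ring opening of a cyclobutene, 210 steps: -9.5 kcal/mol, 45%; a cheletropic loss of sulfur dioxide from a 3-sulfolene to a diene, 495 steps: +1.0 kcal/mol, 54%. Eight of ten or more of the steps of this step's class keep within 4 points of its median; allow for as much on a next step of the class. At the more reliable ωB97M-V/def2-TZVP the median reaction energy for the cheletropic loss of sulfur dioxide from a 3-sulfolene to a diene would be about +14 kcal/mol in place of +1.0 kcal/mol.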